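The bonds that have to be made and broken can be read from the labels on this drawing: `[CH:9]#[N+:1][S-:6].C[C:4](C)=[CH:3]c1ccccc1>>C[C:4]1(C)[CH:9]=[N:1][S:6][C@@H:3]1c1ccccc1`. The step drawn here, read from left to right, is a 1,3-dipolar cycloaddition of a nitrile sulfide to an alkene. Two bonds form, C9-C4 and S6-C3, and none breaks outright. C4-C3, the double bond of the alkene, drops to a single bond. C9-N1, drawn triple on the left, is drawn double on the right. The nitrile sulfide `[CH:9]#[N+:1][S-:6]` is a chain of three heavy atoms: C9 carries one hydrogen, N1 bears the formal positive charge, and S6 at the other end bears the formal negative charge. The alkene `C[C:4](C)=[CH:3]c1ccccc1` has two methyl groups on C4, while C3 carries one hydrogen and a phenyl ring. The product `C[C:4]1(C)[CH:9]=[N:1][S:6][C@@H:3]1c1ccccc1` is a five-membered ring of three carbons, one nitrogen and one sulfur, with no formal charges. Both new bonds belong to that ring. C4 has three carbons on it in the alkene and four in the product. C3 has sulfur as a new neighbour and is a stereocentre in the product, drawn as one mirror form.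

Electronic energies in the gas phase are used throughout; one set of geometries, optimised at B3LYP-D3(BJ)/def2-SVP, serves both levels; by reaction energy is meant the difference between the separate, relaxed molecules of the two sides. This step's reaction energy is -45.5 kcal/mol at M06-2X/def2-TZVP and -51.5 kcal/mol at ωB97M-V/def2-TZVP; that is a shift of -6.0 kcal/mol. Among the 792 steps counted for this class, the median shift is -6.0 kcal/mol, with eight of ten between -6.6 kcal/mol and -5.3 kcal/mol; this step, one of those counted, lies inside that span. Given a further step of the class, take 6.0 kcal/mol off the value at M06-2X/def2-TZVP, and the result estimates that step's reaction energy at ωB97M-V/def2-TZVP; 0.7 kcal/mol is the margin, as far as that span reaches from the median; what the margin covers is the shift's spread among the counted steps, not the error of either level. Worked on this step, -45.5 kcal/mol less 6.0 kcal/mol makes -51.5 kcal/mol: the value at ωB97M-V/def2-TZVP, to the tenth.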